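`C[N+:4](C)([O-:8])[CH2:5]/[CH:1]=[CH:7]/C1CCC1`

Bonds to account for: C7-O8 has to be made and C5-N4 has to be broken, in `C[N+:4](C)([O-:8])[CH2:5]/[CH:1]=[CH:7]/C1CCC1>>C[N:4](C)[O:8][C@@H:7](C1CCC1)[CH:1]=[CH2:5]`. The step drawn here, read from left to right, is a [2,3]-Meisenheimer rearrangement of an allylic amine oxide.

Left side first, the amine oxide. N4 carries a formal plus charge and four substituents: two methyl groups, O8 with a formal minus charge, and the methylene carbon C5. C5 is joined to C1, and C1 is double-bonded to C7, with the alkene drawn trans. C7 carries one hydrogen and a cyclobutyl group. That group is a ring of four carbons.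

Right side: a neutral molecule, with no formal charges anywhere. N4 has three substituents here, the two methyl groups and O8, and O8 is joined to C7. C7-C1 drops to a single bond. C1-C5 rises to a double bond, and C5 ends up as the methylene end of a terminal vinyl group. Worth noting for later: C7, an alkene carbon on the left, is a stereocentre on the right, drawn as one configuration, with O8, C1, the ring and one hydrogen as its four different substituents.

The two levels differ in how the energy is computed, not in the structures: the geometries are those of B3LYP-D3(BJ)/def2-SVP; all energies are electronic energies in the gas phase; reaction energies are differences between the reactant and the product, each at its lowest located minimum. From B3LYP-D3(BJ)/def2-SVP to B3LYP-D3(BJ)/def2-TZVP this step's reaction energy goes from -17.4 kcal/mol to -11.4 kcal/mol; the shift is +6.0 kcal/mol. Among the 91 steps counted for this class, shifts run from +2.6 kcal/mol to +4.5 kcal/mol in eight cases of ten, with a median of +3.5 kcal/mol; this step is among those counted and lies over that span. For a further step in this class, its reaction energy at B3LYP-D3(BJ)/def2-SVP plus 3.5 kcal/mol stands for the one at B3LYP-D3(BJ)/def2-TZVP, give or take 1.0 kcal/mol, that span's farthest reach from its median; what the margin covers is the shift's spread among the counted steps, not the error of either level. Applied to this step, the rule turns -17.4 kcal/mol into -13.9 kcal/mol (plus 3.5 kcal/mol); at B3LYP-D3(BJ)/def2-TZVP the calculation gives -11.4 kcal/mol, a gap of 2.5 kcal/mol, outside the margin; taken over unchanged, the value at B3LYP-D3(BJ)/def2-SVP would lie 6.0 kcal/mol from the one at B3LYP-D3(BJ)/def2-TZVP.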